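Start with the groups on the reacting atoms in `Br[C:8](=[CH2:2])[CH:9]=[O:3].C[C:4](c1ccc(F)cc1)=[CH2:6]>>C[C@@:4]1(c2ccc(F)cc2)[CH2:2][C:8](Br)=[CH:9][O:3][CH2:6]1`. In the aldehyde, C8 carries the bromine and stands between C2, a methylene end, and C9, the aldehyde carbon with its oxygen O3. In the alkene, C4 carries a methyl group and a fluorinated benzene ring, and C6 is a bare methylene end.

As drawn, from left to right, this step is a hetero-Diels-Alder reaction of a heterodiene with an alkene.

C2-C4 forms and O3-C6 forms, and these two new bonds close a six-membered ring. C8-C9 rises to a double bond, and C2-C8, C9-O3 and C4-C6 each drop to a single bond.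

One would expect the bromine on C8 to make the aldehyde an electron-poor partner for an alkene that should be electron-rich. The forecaster reasoned that the ends were mismatched, with the nucleophilic end C6 bonding to oxygen and not to the electrophilic carbon C2. It reasoned that the new quaternary centre at C4 would be costly as well. Both effects should push the barrier above that of a well-matched pairing. The forecaster expected a strongly favourable reaction energy, since two pi bonds would become two sigma bonds and a new ring would close. It thought the lost conjugation of the aryl ring and of the aldehyde would trim that gain.

The setting, unless another is named: electronic energy, ωB97M-V/def2-TZVP//B3LYP-D3(BJ)/def2-SVP, the gas phase, with a barrier measured from the separated molecules.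

The climb comes out as a barrier of 26.5 kcal/mol at ωB97M-V/def2-TZVP//B3LYP-D3(BJ)/def2-SVP in the gas phase, in electronic energy, above the separated molecules. The blind forecast of 26.0 kcal/mol for the barrier in electronic energy above the separated molecules at ωB97M-V/def2-TZVP//B3LYP-D3(BJ)/def2-SVP in the gas phase turned out 0.5 kcal/mol too low, which counts as a hit.

Next on the ladder stands a barrier of 28.3 kcal/mol at ωB97M-V/def2-TZVP//B3LYP-D3(BJ)/def2-SVP in the gas phase, in electronic energy with zero-point energy, above the separated molecules. The enthalpy of activation is the heat that has to be put in, at constant pressure, to take the separated molecules up to the transition state. The calculation places here a barrier of 27.6 kcal/mol at ωB97M-V/def2-TZVP//B3LYP-D3(BJ)/def2-SVP in the gas phase, in enthalpy, above the separated molecules. Then comes a barrier of 42.2 kcal/mol at ωB97M-V/def2-TZVP//B3LYP-D3(BJ)/def2-SVP in the gas phase, in free energy (harmonic, 1 atm), above the separated molecules. A different treatment of the low modes brings a barrier of 42.9 kcal/mol at ωB97M-V/def2-TZVP//B3LYP-D3(BJ)/def2-SVP in the gas phase, in free energy (low modes after Grimme, 1 atm), above the separated molecules. The change of standard state gives a barrier of 40.3 kcal/mol at ωB97M-V/def2-TZVP//B3LYP-D3(BJ)/def2-SVP in the gas phase, in free energy (harmonic, 1 M), above the separated molecules. With both changes, the step stands at a barrier of 41.0 kcal/mol at ωB97M-V/def2-TZVP//B3LYP-D3(BJ)/def2-SVP in the gas phase, in free energy (low modes after Grimme, 1 M), above the separated molecules.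

Now for where the step leads. The path ends with a reaction energy of -22.8 kcal/mol at ωB97M-V/def2-TZVP//B3LYP-D3(BJ)/def2-SVP in the gas phase, in electronic energy, between the minima at the two ends of the path. The calculation also reports a reaction energy of -19.0 kcal/mol at B3LYP-D3(BJ)/def2-SVP in the gas phase, in electronic energy, between the minima at the two ends of the path. The step shows a reaction energy of -28.9 kcal/mol at ωB97M-V/def2-TZVP//B3LYP-D3(BJ)/def2-SVP in the gas phase, in electronic energy, between the separate, relaxed molecules of the two sides. The blind forecast of -20.0 kcal/mol for the reaction energy in electronic energy between the separate, relaxed molecules of the two sides at ωB97M-V/def2-TZVP//B3LYP-D3(BJ)/def2-SVP in the gas phase turned out 8.9 kcal/mol too high.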